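`C[C@@H]1O[CH2:4][CH:8]=[CH:1][CH2:6]1`

A: Three bonds carry the event. C6-H6 breaks, C4-H4 breaks, and H6-H4 forms. The starting ring is `C[C@@H]1O[CH2:4][CH:8]=[CH:1][CH2:6]1`, and it gives `C[C@@H]1O[CH:4]=[CH:8][CH:1]=[CH:6]1` plus `[H][H]`.

B: Where do the two hydrogens sit in the drawing?

A: H6 is on C6, the ring carbon next to the methyl-bearing carbon. H4 is on C4, the ring carbon next to the oxygen. Between C6 and C4 lie C1 and C8, joined by the double bond.

B: Then the carbon skeleton has to reorganise too.

A: Yes. C6-C1 rises to a double bond, C1-C8 drops to a single bond, and C8-C4 rises to a double bond. At the saddle point the reacting atoms C6, C1, C8, C4, H4 and H6 form a ring of six atoms.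

B: How high is the climb to that saddle point? And how does the number move when the functional and basis set change while the geometries stay those of the first optimisation?

A: The convention comes ahead of any number: the level is B3LYP-D3(BJ)/def2-SVP in the gas phase and the energies are given in electronic energy, unless something else is named; a barrier is counted from the minimum at the reactant end of the path. For the geometry's own level the calculation gives a barrier of 61.1 kcal/mol in electronic energy above the minimum at the reactant end of the path at B3LYP-D3(BJ)/def2-SVP in the gas phase.

B: And the energy change across the step there?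

A: The calculation gives a reaction energy of 29.1 kcal/mol in electronic energy between the minima at the two ends of the path at B3LYP-D3(BJ)/def2-SVP in the gas phase.

B: Now the single points, one functional at a time.

A: One of them yields a barrier of 67.3 kcal/mol in electronic energy above the minimum at the reactant end of the path at M06-2X/def2-TZVP//B3LYP-D3(BJ)/def2-SVP in the gas phase. As for the shift, going from B3LYP-D3(BJ)/def2-SVP to M06-2X/def2-TZVP//B3LYP-D3(BJ)/def2-SVP, in electronic energy in the gas phase, raises the barrier, counted from the minimum at the reactant end of the path, by 6.2 kcal/mol. Alongside it stands a reaction energy of 30.4 kcal/mol in electronic energy between the minima at the two ends of the path at M06-2X/def2-TZVP//B3LYP-D3(BJ)/def2-SVP in the gas phase.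

B: What does the remaining functional give?

A: The calculation gives a barrier of 66.6 kcal/mol in electronic energy above the minimum at the reactant end of the path at ωB97M-V/def2-TZVP//B3LYP-D3(BJ)/def2-SVP in the gas phase. With it comes a reaction energy of 31.0 kcal/mol in electronic energy between the minima at the two ends of the path at ωB97M-V/def2-TZVP//B3LYP-D3(BJ)/def2-SVP in the gas phase.

B: And its shift against the level of the geometries?

A: For this saddle point, going from B3LYP-D3(BJ)/def2-SVP to ωB97M-V/def2-TZVP//B3LYP-D3(BJ)/def2-SVP, in electronic energy in the gas phase, raises the barrier, counted from the minimum at the reactant end of the path, by 5.5 kcal/mol.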